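In `O=[C:1]=[CH:4]Br.C1C[CH:2]=[CH:9]1>>O=[C:1]1[C@H:4](Br)[C@@H:2]2CC[C@H:9]12`, two bonds have to be made, C4-C2 and C1-C9, and two drawn double bonds lose their second bond: C4-C1 drops to a single bond and C9-C2 drops to a single bond. The step drawn here, read from left to right, is a [2+2] cycloaddition of a ketene with an alkene to a cyclobutanone. The ketene is bromoketene: C1 carries a double bond to oxygen and a double bond to C4, and C4 bears a bromine atom and a hydrogen. The alkene is cyclobutene, a four-membered carbon ring in which C2 and C9 each bear one hydrogen and one methylene group, the two methylene groups being bonded to each other. The product is a bicyclic ketone with six ring carbons: a new four-membered ring of C1, C4, C2 and C9 shares the C2-C9 bond with the ring of the former cyclobutene. C1 is the ketone carbon. C4, C2 and C9 are drawn as stereocentres.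

The two levels differ in how the energy is computed, not in the structures: the geometries are those of B3LYP-D3(BJ)/def2-SVP; the energies are electronic, in the gas phase; reaction energies are differences between the separate, relaxed molecules of the two sides. At B3LYP/def2-SVP this step's reaction energy is -32.0 kcal/mol; at B3LYP-D3(BJ)/def2-SVP it is -38.6 kcal/mol; that is a shift of -6.6 kcal/mol. In this class, with 85 steps counted, the shift has its median at -6.2 kcal/mol; -7.5 kcal/mol to -5.0 kcal/mol holds eight of ten; among those counted, this step lies inside that span. On a further step of the class, its reaction energy at B3LYP/def2-SVP less 6.2 kcal/mol stands for the one at B3LYP-D3(BJ)/def2-SVP, allowing 1.3 kcal/mol, that span's farthest reach from its median; that margin is on the change of level alone. This step by the rule: -32.0 kcal/mol less 6.2 kcal/mol comes to -38.2 kcal/mol; at B3LYP-D3(BJ)/def2-SVP the calculation gives -38.6 kcal/mol; the two values lie 0.4 kcal/mol apart, inside the margin.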